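The bonds to watch in `COc1ccccc1[B@@H-:3](C)[N+:2](C)=[CH2:4]>>COc1ccccc1[B:3](C)[N:2](C)[CH3:4]` are H3-C4, which has to be made, and B3-H3, which has to be broken. As drawn, from left to right, this step is a hydride shift from boron to carbon in the Lewis adduct of a borane and an imine. The step starts from the Lewis adduct of the borane and the imine, and the B-N bond stays; the saddle point and the path are computed here for that adduct alone, in the gas phase. On the left stands a single molecule, `[CH2:4]=[N+:2](C)[B@H-:3](C)c1ccccc1OC`, with a formal negative charge on B3 and a formal positive charge on N2, and no net charge overall. B3 has four different partners: H3, a methyl group, N2 and a benzene ring. That ring carries a methoxy group on the carbon next to the one bonded to boron. The drawing marks B3 as a stereocentre. N2 has three partners: B3, a methyl group and C4, a methylene end joined to N2 by a double bond. On the right stands `COc1ccccc1[B:3](C)[N:2](C)[CH3:4]`, again a single molecule, with no formal charges. H3 passes from B3 to C4, and C4-N2 drops to a single bond. C4 now bears three hydrogens and has become a second methyl group on N2. B3 has three partners on this side, and its stereo mark is gone. Both levels are run on one set of geometries, from B3LYP-D3(BJ)/def2-SVP; reaction energies are differences between the reactant and the product, each at its lowest located minimum; the energies are electronic, in the gas phase. This step's reaction energy reads -32.6 kcal/mol at B3LYP-D3(BJ)/def2-SVP and -31.3 kcal/mol at B3LYP-D3(BJ)/def2-TZVP, a shift of +1.3 kcal/mol. Within the class, over 90 counted steps, shifts run from +0.9 kcal/mol to +1.6 kcal/mol in eight cases of ten, with a median of +1.3 kcal/mol; this step, one of those counted, lies inside that span. Given a further step of the class, add 1.3 kcal/mol to the value at B3LYP-D3(BJ)/def2-SVP, and the result estimates its reaction energy at B3LYP-D3(BJ)/def2-TZVP, usually to within 0.4 kcal/mol, as far as that span reaches from the median; it is the shift's spread that the margin measures: how near either level comes to the true value is another matter. On this step -32.6 kcal/mol plus 1.3 kcal/mol gives -31.3 kcal/mol, which is the value computed at B3LYP-D3(BJ)/def2-TZVP to the tenth.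

How often such an estimate holds was counted on some computed cases of the class; for further cases it may hold less often.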